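`[CoH:3]<-1(<-[C-]#[O+])(<-[CH:5](CSc2sc(nn2)NC(Nc2c(C(F)(F)F)cc(cc2)Br)=O)=[CH2:4]1)(<-[C-]#[O+])<-[C-:1]#[O+]`

Next to the metal Co3 sit the hydride H3 and the alkene C5-C4, held side-on. Here is the whole step: `[CoH:3]<-1(<-[C-]#[O+])(<-[CH:5](CSc2sc(nn2)NC(Nc2c(C(F)(F)F)cc(cc2)Br)=O)=[CH2:4]1)(<-[C-]#[O+])<-[C-:1]#[O+]>>[Co:3]([C@H:5](CSc1nnc(s1)NC(=O)Nc1ccc(cc1C(F)(F)F)Br)[CH3:4])(<-[C-]#[O+])(<-[C-:1]#[O+])<-[C-]#[O+]`. The ligands on Co3 at the start include three carbon monoxide ligands. C1 is the carbon of one of those groups. C4 is the bare end of the alkene, a terminal methylene. C5 carries the side chain, which runs through a thioether and a thiadiazole ring to an aryl urea with bromine and trifluoromethyl groups.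

The step is a hydride shift from cobalt to the end carbon of a bound alkene. H3 is the atom that travels, and C4 receives it. C4-H3 forms, and Co3-H3 and Co3-C4 pass into an agostic contact. C5 stays on Co3 as an alkyl carbon, and the drawn product shows C4 as a methyl group carrying the former H3. The source of the energies and structures is a neural network potential, OrbMol v2; OrbMol v2 imitates ωB97M-V/def2-TZVPD, and a small network trained at this level on like steps corrected energies and geometries alike.

The drawing leaves plenty open, so some questions first. What really holds around C4 at the end? The drawing leaves it out, but at the end H3 and C4 are still held by Co3, an agostic contact. How does the alkene lie against the hydride at the start? At the start the alkene lies across the line from Co3 to H3, so its turn is part of the climb. What stands across the metal from the hydride? At the start C1 stands opposite H3 on Co3, and at the end it still stands opposite H3. How many ligand arrangements went in? One arrangement of the ligands was computed. Did any other part of the molecule get a turn? No other reactive group of the molecule was examined. What spin state applies? All three points were calculated as singlets.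

Now the shape at the three points, starting with the hydrogen and its partners. Co3-H3 measures 1.49 Å at the saddle, against 1.46 Å in the reactant form and 1.63 Å in the product form. In the reactant form Co3-C4 is 2.05 Å, at the transition state 2.13 Å, in the product form 2.14 Å. C4-H3 is 1.69 Å at the saddle and 1.22 Å in the product form. Next come the carbon frame and the carbonyl. C5-C4 is 1.40 Å in the reactant form, 1.40 Å in the transition state and 1.47 Å in the product form. Co3-C5 moves from 2.11 Å in the transition structure to 1.99 Å in the product form. In the reactant form Co3-C1 is 1.84 Å, at the saddle point 1.79 Å, in the product form 1.75 Å. Last, the angles around the travelling hydrogen. At the transition state the angle C5-Co3-H3 comes to 90°, and the angle Co3-H3-C4 measures 84° in the transition state.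

On to the energies. Numbers mean gas-phase electronic energy, measured from the first minimum. The path crosses a saddle point 8.2 kcal/mol above the start. The barrier rests on one starting conformer. The end lies 3.8 kcal/mol above the start, which leaves 4.4 kcal/mol for the reverse step. Zero-point energy is not part of the electronic energies, and a hydrogen moves in this step. The drawing fixed which carbon ends on cobalt, and the calculation did not choose it.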